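Notes to self on the nitrogen shift pair. Start from the drawings. The hydrogen member is `C/[CH:8]=[C:2](/C)[C:7](=[O:5])[NH2:9]>>C[C@H:8]([C:2](C)=[C:7]=[O:5])[NH2:9]` and the methyl member is `C/[CH:8]=[C:2](/C)[C:7](=[O:5])[NH:9]C>>C[C@H:8]([C:2](C)=[C:7]=[O:5])[NH:9]C`. In both, C8 is an alkene carbon that carries a methyl group and a hydrogen, C2 carries a methyl group, and C7 is the carbonyl carbon bonded to O5 and N9. N9-C8 forms and the bond from C7 to N9 breaks. C2-C8 drops to a single bond and C7-C2 rises to a double bond. The reacting atoms N9, C7, C2 and C8 make a ring of four at the transition state. The one change sits on N9 itself, the atom that gives up one bond and takes on another: a hydrogen there is swapped for a methyl group.

What would one guess from the structures alone? The forecaster reasoned that the extra methyl group acts in two opposing ways. It thought that a nitrogen made a stronger donor would hold on to C7 more firmly in the reactant, and that the added group would also get in the way near C8. The forecaster pictured the migrating nitrogen as partly positive at the transition state, and it expected an alkyl group to stabilise that. The forecaster expected this second effect to outweigh the others, so the methyl member should have the lower barrier, but only by a small margin.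

Conventions before any energy: the level is ωB97M-V/def2-TZVP//B3LYP-D3(BJ)/def2-SVP in the gas phase and the energies are given in electronic energy, unless something else is named; a barrier is counted from the minimum at the reactant end of the path. On the two barriers, the blind forecast that the methyl member would have the lower barrier holds: the barrier in electronic energy above the minimum at the reactant end of the path at ωB97M-V/def2-TZVP//B3LYP-D3(BJ)/def2-SVP in the gas phase for the hydrogen member, 62.4 kcal/mol, is higher than that for the methyl member, 59.9 kcal/mol. The calculation finds that the barrier in electronic energy above the minimum at the reactant end of the path at ωB97M-V/def2-TZVP//B3LYP-D3(BJ)/def2-SVP in the gas phase of the methyl member lies 2.5 kcal/mol below that of the hydrogen member. On the size of the difference, the blind forecast of 1.5 kcal/mol for the gap by which the methyl member would lie below the other, both barriers taken in electronic energy above the minimum at the reactant end of the path at ωB97M-V/def2-TZVP//B3LYP-D3(BJ)/def2-SVP in the gas phase, came out 1.0 kcal/mol too small, which counts as a hit.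

Now each transition state, bond by bond. For the analysis, the charges are IAO charges and the bond orders are of Wiberg's kind, in the IAO basis, at B3LYP-D3(BJ)/def2-SVP. As for where the saddle point sits on the path, the transition state is central in both members. N9-C8 is the bond to ask about at the start, with the changed group on one of its atoms. The calculation finds that the share of its change in bond order that N9-C8 has made at the transition state of the hydrogen member, 51%, and that at the transition state of the methyl member, 51%, are about the same. Then the bond that breaks: the share of its change in bond order that C7-N9 has made at the transition state of the hydrogen member, 30%, and the share of its change in bond order that N9-C7 has made at the transition state of the methyl member, 31%, are about the same. Within one member, N9-C8 is further along than C7-N9 at the transition state of the hydrogen member.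

Charges next, beginning with the migrating atom. The calculation finds that the charge on N9 at the transition state of the hydrogen member, -0.41 e, is more negative than that at the transition state of the methyl member, -0.26 e. Both charges are negative, so on this measure the forecaster's picture of a partly positive nitrogen does not hold. At the carbon that receives the nitrogen, the charge on C8 at the transition state of the hydrogen member, 0.07 e, and that at the transition state of the methyl member, 0.05 e, are about the same. At the carbonyl carbon, the charge on C7 at the transition state of the hydrogen member, 0.36 e, and that at the transition state of the methyl member, 0.35 e, are about the same.

Where does the step end? The calculation gives that the reaction energy in electronic energy between the minima at the two ends of the path at ωB97M-V/def2-TZVP//B3LYP-D3(BJ)/def2-SVP in the gas phase for the hydrogen member, 22.7 kcal/mol, is lower than that for the methyl member, 25.8 kcal/mol.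

For a check with the geometry's own method, the calculation gives a barrier of 60.8 kcal/mol in electronic energy above the minimum at the reactant end of the path at B3LYP-D3(BJ)/def2-SVP in the gas phase for the hydrogen member. Beside it stands a barrier of 58.7 kcal/mol in electronic energy above the minimum at the reactant end of the path at B3LYP-D3(BJ)/def2-SVP in the gas phase for the methyl member.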